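Let's begin at the reactant end of the path, before any bond has started to change. Two separate molecules lie in front of you, and the step as drawn, with labels on the reacting atoms, runs `CC(C)(C)[CH:3]=[N+:7]=[N-:4].FC(F)[C:1]#[CH:2]>>CC(C)(C)[C@H:3]1[N:7]=[N:4][C:1](C(F)F)=[CH:2]1`. The step drawn here, read from left to right, is a 1,3-dipolar cycloaddition of a diazo compound to an alkyne.

What do you have on the left? The diazo compound holds a chain of three heavy atoms: C3, N7 and N4. C3 is joined to N7 by a double bond, and N7 is joined to N4 by a double bond. N7 carries the formal plus charge and N4 the formal minus charge. What sits on C3? One hydrogen and a tert-butyl group, whose central carbon holds three methyl groups. N7 and N4 bear no substituent. In the alkyne, C1 and C2 share the triple bond. C2 bears one hydrogen. C1 bears a difluoromethyl group, a carbon with two fluorine atoms and one hydrogen.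

Now the right side. Which atoms meet? Two bonds form: C3-C2 and N4-C1. The carbon with the tert-butyl group joins the alkyne carbon with the hydrogen, and the terminal nitrogen joins the alkyne carbon with the difluoromethyl group. What becomes of the multiple bonds at the reacting carbons? C3-N7 drops to a single bond. C2-C1 is drawn triple on the left and double on the right.

Both partners end up in one molecule, which contains a ring of five atoms: C3, N7, N4, C1 and C2, three carbons and two nitrogens. Its double bonds lie between N7 and N4 and between C1 and C2. C3 is the one saturated ring atom. Its four different neighbours are N7, C2, a hydrogen and the central carbon of the tert-butyl group, and the product is drawn with one configuration at that centre. C1 keeps the difluoromethyl group and C2 keeps its hydrogen, with C2 standing between the two substituted ring carbons. Along the path, the reacting atoms C3, N7, N4, C1 and C2 pass through a saddle point at which they form a ring of five atoms.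

How far a bond has come means the share that it has made of its change in Wiberg bond order between the path's two ends; energies are electronic, at B3LYP-D3(BJ)/def2-SVP, in the gas phase, counted from the complex of the two partners. 13.2 kcal/mol is the barrier, -54.3 kcal/mol the reaction energy. At the saddle point C3-C2 measures 2.25 Å (bond order 0.30) and N4-C1 measures 2.38 Å (bond order 0.21). 24%: so far, on the mean, the two forming bonds have come at the saddle point; over 277 steps of the class, computed alike, the median is 26%, and the middle eight tenths run from 23% to 29%: this step lies at the lower edge of that span, within a point of its end. Of these steps the half with a reaction energy of -44.4 kcal/mol or under has its saddle points at a median of 25%, the other half at 28%: in this class the bonds have come less far at the saddle points of the more downhill steps; this step is of the more downhill half. Three classes computed alike, in the order of their median reaction energies, each with that median and with the median of how far the bonds have come at its saddle points: this step's class, 277 steps: -44.4 kcal/mol, 26%; a 1,3-dipolar cycloaddition of a nitrile oxide to an imine, 49 steps: -33.2 kcal/mol, 24%; a Chugaev elimination, 110 steps: +5.0 kcal/mol, 46%. A next step of this step's class has 3 points to allow for around the class's median: eight of ten or more of its steps keep within that; less far the more downhill that next step is.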